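Start with the drawing: `O=Cc1[cH:4][cH:1][cH:9][c:10]([O:7][CH2:12][CH:3]=[CH2:11])[cH:6]1>>O=CC1=[CH:6][C:10](=[O:7])[C@H:9]([CH2:11][CH:3]=[CH2:12])[CH:1]=[CH:4]1`. The reactant is a benzene ring with two groups on it, an allyl ether oxygen and an aldehyde group, set one ring carbon apart. O7 sits on ring carbon C10 and carries the allyl chain: the methylene C12 is bonded to O7, and the terminal methylene C11 is joined to C3 by a double bond. C10 has two ring neighbours, C9 and C6, each bearing a hydrogen. C6 lies between C10 and the ring carbon with the aldehyde group, while C9 stands opposite that carbon in the ring, with C1 and C4 completing the ring. As drawn, from left to right, this step is a Claisen-type [3,3]-sigmatropic rearrangement of an allyl vinyl or allyl aryl ether, sulfide or amine.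

The new carbon-carbon bond is C9-C11: it forms between a ring neighbour of C10 and the terminal methylene of the chain. O7-C12 breaks, which takes the chain off the oxygen. Within the chain, C12-C3 rises to a double bond and C3-C11 drops to a single bond. C10-O7 rises to a double bond. In the ring, C9-C10, C9-C1 and C10-C6 each drop to a single bond, and C1-C4 rises to a double bond. At the saddle point six atoms, C10, O7, C12, C3, C11 and C9, form a ring in a chair shape, and C9-C1, C10-C6 and C1-C4 lie outside it. The product `[CH2:12]=[CH:3][CH2:11][C@@H:9]1[CH:1]=[CH:4]C(C=O)=[CH:6][C:10]1=[O:7]` is a cyclohexadienone: C10 is now a ketone carbon, C9 is a stereocentre bearing a hydrogen and the allyl chain, attached through C11 with C12 as its new terminal methylene, and C6 stands in a double bond to the carbon with the aldehyde group.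

Geometries from B3LYP-D3(BJ)/def2-SVP; on them electronic energies in the gas phase, barriers from the reactant at its lowest located minimum. Between B3LYP/def2-SVP and B3LYP-D3(BJ)/def2-SVP this step's barrier moves by -3.4 kcal/mol: from 38.7 kcal/mol to 35.3 kcal/mol. Its class, 2,091 steps computed alike, has a median of -3.3 kcal/mol for that change, with eight of ten from -5.2 kcal/mol to -1.6 kcal/mol: this step lies inside that span. What to allow for on a next step of this class computed alike: 1.9 kcal/mol around the barrier at B3LYP/def2-SVP with the class's median added, as in eight of ten or more of these steps. Held against this step: the sum, 35.4 kcal/mol, lies 0.1 kcal/mol from the barrier at B3LYP-D3(BJ)/def2-SVP, 35.3 kcal/mol: inside the allowance.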